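`C/[N+:3]([CH2-:5])=[CH:1]\C#N.C[C:6]#[CH:7]>>C[N:3]1[CH2:5][CH:7]=[C:6](C)[C@@H:1]1C#N`

`C/[N+:3]([CH2-:5])=[CH:1]\[C:2](C)=O.C[C:6]#[CH:7]>>C[N:3]1[CH2:5][CH:7]=[C:6](C)[C@H:1]1[C:2](C)=O`

The pair shown is made of two reactions of a single class: from left to right as drawn, a 1,3-dipolar cycloaddition of an azomethine ylide to an alkyne each time.

The single change between the two reactions is the group on C1: a cyano group in the cyano member, and in the acetyl member an acetyl group, bound through its carbonyl carbon C2. On the left-hand side of each member stand two separate molecules. One is the azomethine ylide, an open chain of C5, N3 and C1 with a methyl group on N3, a formal positive charge on N3, a formal negative charge on the methylene carbon C5 and a double bond between N3 and C1. The other is the alkyne, with a triple bond between C6 and C7 and a methyl group on C6. On the right-hand side of each member stands one molecule, with a five-membered ring that holds one nitrogen atom. It has two bonds that the left-hand side lacks, C1-C6 and C5-C7. Gone are the triple bond, now a double bond between C6 and C7, the double bond between N3 and C1, now a single bond, and both formal charges. On both sides the changed group sits directly on C1, an atom whose bonds change: C1 is an end of the new bond C1-C6, and on the right-hand side a ring atom between N3 and C6.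

The four numbers rest on the structures optimised at B3LYP-D3(BJ)/def2-SVP, on which the harmonic frequencies are computed at the same level; one definition serves both members: right-hand side less left-hand side, taken between the separate, relaxed molecules of the two sides; neither the level nor the medium changes: each number is a reaction energy at B3LYP-D3(BJ)/def2-SVP in the gas phase; a difference of 1.0 kcal/mol or less is too close to call; above that, the lower reaction energy is the more negative or less positive one; each free energy is that of ideal gases at 1 atm and 298.15 K; where two molecules become one, the free motion of two is traded for vibration in one, and the entropy so lost puts the reaction energy in free energy above the electronic one.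

For the reaction energy in electronic energy the calculation returns -72.6 kcal/mol for the cyano member and -70.7 kcal/mol for the acetyl member, so that the cyano member lies 1.9 kcal/mol lower.

In free energy, -55.6 kcal/mol is computed as the reaction energy of the cyano member, -54.5 kcal/mol as that of the acetyl member; the cyano member's reaction energy is the lower of the two, by 1.1 kcal/mol.

The difference, the acetyl member's reaction energy less the cyano member's, is itself a reaction energy: that of a formal exchange, the acetyl member's reaction run forwards and the cyano member's run backwards.

As the kind of energy changes, the cyano member's reaction energy shifts by +17.0 kcal/mol, the acetyl member's by +16.2 kcal/mol; the difference between the two changes by 0.8 kcal/mol, from +1.9 kcal/mol to +1.1 kcal/mol.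

From 374 reactions of this class 545 pairs were formed and counted: signs aside, the median is 17.7 kcal/mol for a reaction energy's shift and 0.7 kcal/mol for a difference's change, and 1.6 kcal/mol bounds the change in eight pairs out of ten; 468 pairs can be ranked in electronic energy, and in free energy the ranking is unchanged in 429, reversed in none and lost, as too close, in 39; that count includes this pair.

If the pair is a new one of this class, the difference in electronic energy serves as the estimate in free energy, to within 1.6 kcal/mol eight times out of ten; the lower member stays the lower in 429 of 468 pairs that can be ranked; the 0.7 kcal/mol of a difference compares with 17.7 kcal/mol for a reaction energy on its own: at least double; the 1.6 kcal/mol reflects how the differences scatter, not how accurate the harmonic treatment is.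

Held against that rule, this pair's difference changes by 0.8 kcal/mol, within the rule's 1.6 kcal/mol; in electronic energy as in free energy, the lower reaction energy belongs to the cyano member.

How often such an estimate holds was counted on some computed cases of the class; for further cases it may hold less often.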